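The bond to be made in `C[C:8]1=[C:4](N)[C:7](=O)[CH:3](C)O1>>C[C:8]1([C:4](N)=[C:7]=O)O[CH:3]1C` is C3-C8, and the bond to be broken is C3-C7. The steps of its class are taken from two public data sets and computed anew: those in which the same pattern of bonds between the same elements forms, breaks and changes in order. The reactant is a five-membered ring of four carbons and one oxygen. Read round from that oxygen, the ring runs through C8, C4, C7 and C3, and C3 is bonded to the oxygen again. C8 and C4 share the one carbon-carbon double bond of the ring. C8 carries a methyl group, C4 an amino group, and C7 a doubly bonded oxygen, as the ketone of the ring. C3 carries a hydrogen and a methyl group. In the reactant C3 and C8 are linked only through the ring oxygen, and both of these carbon-oxygen bonds remain in place throughout the step, as does the oxygen on C7. The amino group and both methyl groups stay on their carbons as well. The bond C3-C7 breaks, which opens the five-membered ring at the ketone carbon. The new bond C3-C8 forms, C8-C4 drops to a single bond, and C7-C4 rises to a double bond. At the saddle point, the reacting atoms C3, C4, C7 and C8 form a ring of four atoms. New in the product is a three-membered ring of C3, C8 and the oxygen, with a ketene chain on C8: C4, still bearing its amino group, is doubly bonded to C7, and C7 is doubly bonded to its oxygen. Both barriers are electronic energies in the gas phase, counted from the minimum at the reactant end of the path, on geometries from B3LYP-D3(BJ)/def2-SVP. From B3LYP/def2-SVP to B3LYP-D3(BJ)/def2-SVP this step's barrier goes from 82.5 kcal/mol to 82.5 kcal/mol: by 0.0 kcal/mol. In its class, 808 steps computed alike, the same change comes to -0.4 kcal/mol in the median and to between -1.4 kcal/mol and +0.4 kcal/mol in eight of ten: this step lies inside that span. The class's median move, -0.4 kcal/mol, is small: what counts on a next step of this class computed alike is the allowance: the barrier at B3LYP/def2-SVP with the median added came within 1.0 kcal/mol of the barrier at B3LYP-D3(BJ)/def2-SVP in eight of ten or more of these steps. For this step the sum is 82.1 kcal/mol and the barrier at B3LYP-D3(BJ)/def2-SVP 82.5 kcal/mol: 0.4 kcal/mol apart, within the allowance; with nothing added the two barriers lie 0.0 kcal/mol apart; this step is one of the 808 steps counted.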